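`CC(=O)[CH:7]=[N+:9]=[N-:1].C/[CH:3]=[CH:6]/C1OCCO1`

The question is how high the barrier of this step stands, and what that figure means when one saddle point can be quoted in several kinds of energy and at several levels.

On the left, C7 carries an acetyl group and starts the diazo chain through N9 to N1, while the alkene carbon C3 carries a methyl group and its partner C6 a cyclic acetal. The step as drawn is `CC(=O)[CH:7]=[N+:9]=[N-:1].C/[CH:3]=[CH:6]/C1OCCO1>>CC(=O)[C@@H:7]1[N:9]=[N:1][C@@H:6](C2OCCO2)[C@@H:3]1C`. The step drawn here, read from left to right, is a 1,3-dipolar cycloaddition of a diazo compound to an alkene. Two new bonds, C7-C3 and N1-C6, close a five-membered ring of C7, N9, N1, C6 and C3, and C7-N9 and C3-C6 each drop to a single bond.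

The forecaster reasoned that the acetyl group pulled density from the diazo carbon. The forecaster judged that neither partner was strongly activated toward the other. The forecaster expected an extra cost because the approach would bring the methyl group and the acetal past the dipole. The forecaster expected a clearly downhill step because two pi bonds would be traded for two sigma bonds. It thought the lost delocalization between the acetyl group and the diazo system would count against that.

Unless something else is named, an energy here is an electronic energy at ωB97M-V/def2-TZVP on geometries from B3LYP-D3(BJ)/def2-SVP in the gas phase and a barrier is counted from the separated molecules. For this saddle point the calculation finds a 17.8 kcal/mol barrier at ωB97M-V/def2-TZVP//B3LYP-D3(BJ)/def2-SVP in the gas phase, in electronic energy, above the separated molecules. The blind forecast of 21.0 kcal/mol for the barrier in electronic energy above the separated molecules at ωB97M-V/def2-TZVP//B3LYP-D3(BJ)/def2-SVP in the gas phase turned out 3.2 kcal/mol too high.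

The same saddle point can now be quoted in other kinds of energy. The zero-point correction brings a 19.0 kcal/mol barrier at ωB97M-V/def2-TZVP//B3LYP-D3(BJ)/def2-SVP in the gas phase, in electronic energy with zero-point energy, above the separated molecules. Enthalpy gives an 18.5 kcal/mol barrier at ωB97M-V/def2-TZVP//B3LYP-D3(BJ)/def2-SVP in the gas phase, in enthalpy, above the separated molecules. Free energy brings a 32.0 kcal/mol barrier at ωB97M-V/def2-TZVP//B3LYP-D3(BJ)/def2-SVP in the gas phase, in free energy (harmonic, 1 atm), above the separated molecules. Treating the low modes after Grimme gives a 32.9 kcal/mol barrier at ωB97M-V/def2-TZVP//B3LYP-D3(BJ)/def2-SVP in the gas phase, in free energy (low modes after Grimme, 1 atm), above the separated molecules. The standard state of a free energy names the reference to which every species is referred: a pressure for a gas, a concentration for a dissolved species. With the concentration as reference, the harmonic treatment gives a 30.1 kcal/mol barrier at ωB97M-V/def2-TZVP//B3LYP-D3(BJ)/def2-SVP in the gas phase, in free energy (harmonic, 1 M), above the separated molecules. The same reference with Grimme's low modes gives a 31.0 kcal/mol barrier at ωB97M-V/def2-TZVP//B3LYP-D3(BJ)/def2-SVP in the gas phase, in free energy (low modes after Grimme, 1 M), above the separated molecules.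

The geometries now stay fixed and the level changes. The barrier in electronic energy above the separated molecules in the gas phase, always with the saddle point and the minima on both sides as optimised at B3LYP-D3(BJ)/def2-SVP, comes to 13.8 kcal/mol at B3LYP-D3(BJ)/def2-SVP, 16.7 kcal/mol at M06-2X/6-311+G(d,p), 15.6 kcal/mol at M06-2X/6-31G(d), 13.3 kcal/mol at PBE0-D3(BJ)/def2-SVP and 17.8 kcal/mol at ωB97M-V/def2-TZVP. From B3LYP-D3(BJ)/def2-SVP to M06-2X/6-31G(d)//B3LYP-D3(BJ)/def2-SVP the barrier, counted from the separated molecules, rises by 1.8 kcal/mol; both barriers are in electronic energy in the gas phase. Likewise, from B3LYP-D3(BJ)/def2-SVP to M06-2X/6-311+G(d,p)//B3LYP-D3(BJ)/def2-SVP the barrier, counted from the separated molecules, rises by 2.9 kcal/mol; both barriers are in electronic energy in the gas phase. Lastly, from B3LYP-D3(BJ)/def2-SVP to PBE0-D3(BJ)/def2-SVP//B3LYP-D3(BJ)/def2-SVP the barrier, counted from the separated molecules, moves by 0.5 kcal/mol: the two values count as about the same; both barriers are in electronic energy in the gas phase.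

That leaves where the step leads. The optimisation itself gives a reaction energy of -19.6 kcal/mol at B3LYP-D3(BJ)/def2-SVP in the gas phase, in electronic energy, between the minima at the two ends of the path. The path ends at a reaction energy of -27.7 kcal/mol at ωB97M-V/def2-TZVP//B3LYP-D3(BJ)/def2-SVP in the gas phase, in electronic energy, between the minima at the two ends of the path. The step also has a reaction energy of -33.2 kcal/mol at ωB97M-V/def2-TZVP//B3LYP-D3(BJ)/def2-SVP in the gas phase, in electronic energy, between the separate, relaxed molecules of the two sides. The blind forecast of -30.0 kcal/mol for the reaction energy in electronic energy between the separate, relaxed molecules of the two sides at ωB97M-V/def2-TZVP//B3LYP-D3(BJ)/def2-SVP in the gas phase turned out 3.2 kcal/mol too high.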